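Student: How far off was a forecast made from the structures alone for this sulfine step?

Tutor: Start with what the forecaster could see, and what not. It saw the step as drawn, `C[C:9](C)=[S+:2][O-:8].O=C/[CH:5]=[CH:1]/c1ccco1>>C[C:9]1(C)[S:2][O:8][C@H:1](c2ccco2)[C@H:5]1C=O`, along with the bonds that change, the level and the medium. It saw no number of the calculation. The step drawn here, read from left to right, is a 1,3-dipolar cycloaddition of a sulfine (a thiocarbonyl oxide) to an alkene. Partner A is `C[C:9](C)=[S+:2][O-:8]`, which bears S2, O8 and C9, and partner B is `O=C/[CH:5]=[CH:1]/c1ccco1`, which bears C1 and C5.

Read the drawing slowly. C9 carries two methyl groups, C5 carries the aldehyde group and C1 carries the furyl ring. C9-C5 and O8-C1 are the two new bonds. They close a ring of five atoms, and S2 stays bonded to both C9 and O8.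

Now follow the forecaster from those structures. The forecaster reasoned that the furyl ring could delocalise positive or radical character at C1 while O8-C1 was still long. It reasoned that the aldehyde group would pull electron density from C5. The forecaster concluded that C9 would reach toward C5 and that O8 would trail behind. The forecaster inferred a length for each of the two new bonds. The forecaster argued that joining C9 to C5 would cost something, since C5 was thought to be the less electrophilic end of the double bond. It assumed that the endo, s-trans arrangement would cost some conjugation as well. The forecaster inferred a barrier above the complex of the partners from these costs. The forecaster judged bond formation to be intermediate overall and pictured a central transition state.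

Now to the calculation, one item at a time, beginning with the geometry. The path runs in one stage, and the saddle point carries a single imaginary frequency of 397i cm-1. Take the carbon-carbon contact. The optimised structure has C9-C5 at 2.18 Å at the transition state. The forecast of 2.15 Å for C9-C5 came out 0.03 Å too short, which counts as a hit.

Next comes the oxygen end of the ring. Here the calculation places O8-C1 at 2.06 Å. The forecast of 2.45 Å for O8-C1 came out 0.39 Å too long. For a yardstick, look at the finished ring, which has C9-C5 at 1.57 Å at the product end of the path and O8-C1 at 1.44 Å.

Lengths alone are hard to compare across different atoms, so we turn to electron counts. By bond order is meant the Wiberg bond order in the IAO basis, by charge the IAO charge, at B3LYP-D3(BJ)/def2-SVP. The two new bonds come to a C9-C5 bond order of 0.41 at the transition state and an O8-C1 bond order of 0.37. The remaining bonds of the ring stand at a C9-S2 bond order of 1.21, a C5-C1 bond order of 1.31 and an S2-O8 bond order of 1.10. C9-C5 has covered 43% of the way to its product bond order, and O8-C1 has covered 39% of the way to its product bond order. On average the two forming bonds stand at 41% of their change in bond order. The blind forecast that the transition state would be central holds: the saddle point is central.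

What about the electrons between the two molecules? The gap from the HOMO of partner A to the LUMO of partner B at B3LYP-D3(BJ)/def2-SVP, 4.1 eV, is smaller than the gap from the HOMO of partner B to the LUMO of partner A at B3LYP-D3(BJ)/def2-SVP, 4.7 eV. At the saddle point, partner A has taken up 0.03 e of charge at the transition state, and partner B has given up 0.03 e of charge at the transition state. The oxygen of partner A shows a charge of -0.81 e on O8 at the reactant end of the path and then a charge of -0.69 e on O8 at the transition state.

Energies are the last thing to ask about. Unless something else is named, an energy here is an electronic energy at ωB97M-V/def2-TZVP on geometries from B3LYP-D3(BJ)/def2-SVP in the gas phase, and a barrier is counted from the complex of the two partners. Bending the two molecules into their saddle-point shapes has a price. The electronic distortion energy of partner B at B3LYP-D3(BJ)/def2-SVP in the gas phase, 10.4 kcal/mol, is smaller than that of partner A, 21.5 kcal/mol. Against that price stands an electronic interaction energy of -23.0 kcal/mol between the two distorted partners at the transition state at B3LYP-D3(BJ)/def2-SVP in the gas phase. The whole step comes with a -15.1 kcal/mol reaction energy in electronic energy between the minima at the two ends of the path at ωB97M-V/def2-TZVP//B3LYP-D3(BJ)/def2-SVP in the gas phase. Finally, the height of the pass. With the saddle point and the minima on both sides kept as optimised at B3LYP-D3(BJ)/def2-SVP, the barrier in electronic energy above the complex of the two partners in the gas phase comes to 19.8 kcal/mol at B3LYP-D3(BJ)/def2-SVP, 22.1 kcal/mol at M06-2X/6-311+G(d,p), 27.8 kcal/mol at M06-2X/def2-TZVP, 22.6 kcal/mol at ωB97X-D/def2-SVP and 27.0 kcal/mol at ωB97M-V/def2-TZVP. The blind forecast of 19.0 kcal/mol for the barrier in electronic energy above the complex of the two partners at ωB97M-V/def2-TZVP//B3LYP-D3(BJ)/def2-SVP in the gas phase came out 8.0 kcal/mol too low.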